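`C[CH:4]=[N+:2]=[N-:6].C[C:5](C)=[CH:7]C1CC1`

The ring in which the bonds change has five atoms: C4, N2, N6, C5 and C7. Three of them are carbon and two are nitrogen. The reaction that closes this ring is `C[CH:4]=[N+:2]=[N-:6].C[C:5](C)=[CH:7]C1CC1>>C[C@H:4]1[N:2]=[N:6][C:5](C)(C)[C@H:7]1C1CC1`. As drawn, from left to right, this step is a 1,3-dipolar cycloaddition of a diazo compound to an alkene. In the diazo compound, C4 carries a methyl group and one hydrogen and is doubly bonded to N2, which bears the formal positive charge, while the terminal N6 bears the formal negative charge. These two formal charges cancel, and the alkene and the product carry none. In the alkene, C5 carries two methyl groups, C7 carries one hydrogen and a cyclopropyl ring, and a double bond joins C5 and C7. Two bonds form. C4-C7 joins the carbon of the diazo compound to the alkene carbon that bears the cyclopropyl ring, and N6-C5 joins the terminal nitrogen to the alkene carbon that bears the two methyl groups. C4-N2 drops to a single bond, and C7-C5 drops to a single bond. The product is drawn as a five-membered ring in which a double bond joins N2 and N6, and N2 is bonded to C4 and N6 alone. The methyl groups and the cyclopropyl ring are drawn unchanged on both sides of the arrow.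

Here the level is B3LYP-D3(BJ)/def2-SVP in the gas phase, energies are told in electronic energy and a barrier is measured from the complex of the two partners, save where something else is named. By bond order is meant the Wiberg bond order in the IAO basis. Along the path the bonds change in one stage. At a point on the climb, how far apart are C4 and C7, how far apart are N6 and C5, and where does the energy stand? 26% into the stretch of the path in which the bonds change, the electronic energy at B3LYP-D3(BJ)/def2-SVP in the gas phase stands at 17.8 kcal/mol above the complex of the two partners; C4-C7 is 2.43 Å long (bond order 0.20), N6-C5 is 2.37 Å long (0.17). Where does the transition state lie? The transition state lies at 37% of the stretch of the path in which the bonds change. How high is the barrier? The calculation gives a 19.1 kcal/mol barrier at B3LYP-D3(BJ)/def2-SVP in the gas phase, in electronic energy, above the complex of the two partners. Beside it stands a 21.3 kcal/mol barrier at ωB97M-V/def2-TZVP//B3LYP-D3(BJ)/def2-SVP in the gas phase, in electronic energy, above the complex of the two partners. How far have the bond changes come at the transition state? Judged by how far the bond changes have come at the transition state, 32% on average (under 40% early, over 60% late), the transition state is early; the per cent of the stretch says where it lies on the way, which is another measure. On the other side of the saddle point, the atoms to look at are again C4 with C7 and N6 with C5. 95% into the stretch of the path in which the bonds change, the electronic energy at B3LYP-D3(BJ)/def2-SVP in the gas phase stands at 17.9 kcal/mol below the complex of the two partners; C4-C7 is 1.66 Å long (bond order 0.93), N6-C5 is 1.68 Å long (0.85). At 95% of that stretch the path is not yet at its end: the energy there lies 10.1 kcal/mol above the minimum at the product end of the path. The calculation gives a reaction energy of -28.0 kcal/mol at B3LYP-D3(BJ)/def2-SVP in the gas phase, in electronic energy, between the minima at the two ends of the path. With the geometries unchanged, a better level, ωB97M-V/def2-TZVP, gives this step a reaction energy of -36.9 kcal/mol.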